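Notes to self, starting at the reactant end, where both partners are still intact. One partner is `CC(=O)[C:1]#[N+:8][O-:5]`: an acetyl group on C1, then C1 triply bonded to N8, and N8 carrying O5, with a formal plus on N8 and a formal minus on O5. The other is `CC/[CH:4]=[CH:9]\C`, a cis alkene in which C4 bears the ethyl group and C9 bears the methyl group. The product is `CC[C@@H:4]1[O:5][N:8]=[C:1](C(C)=O)[C@@H:9]1C`, a five-membered ring drawn as C4, O5, N8, C1, C9.

Reading the drawings against each other gives the bookkeeping. C1-C9 forms and O5-C4 forms, so two new bonds close the ring. C1-N8 drops to a double bond. C9-C4 drops to a single bond. The ethyl group on C4 and the methyl group on C9 end up on neighbouring ring carbons, and the acetyl group stays on C1. At the saddle point the reacting atoms form a ring of five atoms.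

Questions I want answered while walking along the path. Where do the atoms stand at the start of the stretch in which the bonds change, and what is the energy there? How high is the barrier? Where on the path does the transition state lie? Do C1-C9 and O5-C4 change together or one after the other?

Conventions before any number: the bond orders are of Wiberg's kind, in the IAO basis and the charges are IAO charges. For energies, the level is B3LYP-D3(BJ)/def2-SVP in the gas phase and the energies are given in electronic energy, unless something else is named; a barrier is counted from the complex of the two partners.

The thing to look at near the start of the stretch is the pair of gaps between the partners, carbon to carbon and oxygen to carbon. In the calculation, at 1% of the stretch of the path in which the bonds change the electronic energy at B3LYP-D3(BJ)/def2-SVP in the gas phase is 9.4 kcal/mol above the complex of the two partners, with C1-C9 at 2.55 Å (bond order 0.06), O5-C4 at 2.82 Å (0.04).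

Next, the top of the profile. The computed path has a 12.9 kcal/mol barrier in electronic energy above the complex of the two partners at B3LYP-D3(BJ)/def2-SVP in the gas phase. A single-point energy on the same geometries yields a 15.8 kcal/mol barrier in electronic energy above the complex of the two partners at ωB97M-V/def2-TZVP//B3LYP-D3(BJ)/def2-SVP in the gas phase. As for its location, the transition state comes at 24% of the stretch of the path in which the bonds change.

Past the top, the same two contacts are worth a second look, this time near the middle of the stretch. There, at 52% of the stretch of the path in which the bonds change the electronic energy at B3LYP-D3(BJ)/def2-SVP in the gas phase is 2.9 kcal/mol above the complex of the two partners, with C1-C9 at 1.85 Å (bond order 0.69), O5-C4 at 2.33 Å (0.39).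

That leaves the question of sequence for the two new bonds. A midpoint for each is available: C1-C9 is half changed at 40% of the stretch of the path in which the bonds change, and O5-C4 is half changed at 57% of that stretch. On the sequence itself, along the path C1-C9 changes before O5-C4.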